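Notes to self on this cycloaddition fork. Look at the drawn partners before anything else. In `CCS[CH:6]=[CH2:9]` the ethylthio group sits on C6, and C9 at the other end of the double bond is a bare methylene end. In `[CH:7]#[N+:2][CH2-:1]` the chain runs C7, N2, C1: C7 carries one hydrogen and a triple bond to N2, N2 carries the formal plus charge, and C1 is a methylene end with the formal minus charge.

Two ends meet two ends, and that gives two ways to join them. Path 1 is `[CH:7]#[N+:2][CH2-:1].CCS[CH:6]=[CH2:9]>>CCS[C@@H:6]1[CH2:1][N:2]=[CH:7][CH2:9]1`. There C7-C9 and C1-C6 form, pairing the sulfur-bearing carbon with the methylene end of the chain. Path 2 is `[CH:7]#[N+:2][CH2-:1].CCS[CH:6]=[CH2:9]>>CCS[C@H:6]1[CH:7]=[N:2][CH2:1][CH2:9]1`. There C7-C6 and C1-C9 form, pairing the sulfur-bearing carbon with the end that carries one hydrogen. On both paths C6-C9 drops to a single bond and C7-N2 drops to a double bond. Each product is a ring of five atoms with one nitrogen in it. The sulfur-bearing carbon ends up between two methylene carbons in `CCS[C@H]1CC=NC1`, and beside the ring carbon double-bonded to nitrogen in `CCS[C@H]1C=NCC1`.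

The forecaster reasoned that both frontier orbitals of the dipole were concentrated on C1, which is probably mistaken, as the HOMO of this nitrile ylide is usually taken to be larger on C7. It reasoned that the sulfur lone pair would push electron density onto the terminal carbon C9. From those premises, the forecaster expected that large lobes on C1 and C9 would make the stronger interaction, and that this pairing would belong to path 2. The forecaster judged that path 1 would ask C1 to bond to a depleted C6. The forecaster argued that the ethylthio group would sit better on the carbon bonding to the slim terminus C7. The forecaster expected that path 2 would have the lower barrier.

What follows is electronic energy at ωB97M-V/def2-TZVP on geometries from B3LYP-D3(BJ)/def2-SVP in the gas phase wherever nothing else is named, with each barrier counted from the separated molecules. On the barriers, the blind forecast that path 2 would have the lower barrier does not hold: the barrier in electronic energy above the separated molecules at ωB97M-V/def2-TZVP//B3LYP-D3(BJ)/def2-SVP in the gas phase on path 1, 6.0 kcal/mol, and that on path 2, 6.6 kcal/mol, are about the same.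

Now to the saddle points, where the thing to read is the pair of forming distances. Charges are IAO charges and bond orders are Wiberg bond orders in the IAO basis, at B3LYP-D3(BJ)/def2-SVP. Start with path 1: C7-C9 at the transition state of path 1, 2.35 Å, is shorter than C1-C6, 2.54 Å. In terms of progress, at the transition state of path 1, C7-C9 and C1-C6 are about equally far along. Over on path 2, C7-C6 at the transition state of path 2, 2.42 Å, and C1-C9, 2.45 Å, are about the same. For progress on this path, C1-C9 and C7-C6 are about equally far along at the transition state of path 2. As for position along the path, the transition state is early in both paths.

Setting the two barriers next to each other, the barrier in electronic energy above the separated molecules at ωB97M-V/def2-TZVP//B3LYP-D3(BJ)/def2-SVP in the gas phase of path 2 and that of path 1 lie 0.6 kcal/mol apart, which counts as about the same. Path 1 and path 2 lie too close to name a winner.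

What do the two alkene carbons carry at these saddle points? Path 1 has a charge of -0.27 e on C9 at the transition state of path 1 and a charge of -0.29 e on C6. Path 2 has a charge of -0.25 e on C6 at the transition state of path 2 and a charge of -0.31 e on C9. Turning to the two ends of the chain, the two paths are about the same in the charge on C7 and the charge on C1, all at the transition state.

On the product side, the reaction energy in electronic energy between the separate, relaxed molecules of the two sides at ωB97M-V/def2-TZVP//B3LYP-D3(BJ)/def2-SVP in the gas phase on path 1, -75.8 kcal/mol, and that on path 2, -76.2 kcal/mol, are about the same. To close the notes, the barrier in electronic energy above the separated molecules at B3LYP-D3(BJ)/def2-SVP in the gas phase on path 1, 3.8 kcal/mol, and that on path 2, 4.4 kcal/mol, are about the same.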